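In `c1c[cH:1][n:5][n:2][cH:3]1.Cl[C:6]#[CH:8]>>Cl[c:6]1[cH:1]cc[cH:3][cH:8]1.[N:2]#[N:5]`, the bonds to be made are C3-C8 and C1-C6, and the bonds to be broken are C3-N2 and N5-C1. The step drawn here, read from left to right, is a Diels-Alder reaction of a triazine or pyridazine with an alkyne in which dinitrogen leaves in the same kinetic step. From the saddle point the path followed at this level leads down to the aromatic ring and dinitrogen and passes the bicyclic adduct's geometry without stopping at a minimum. The ring molecule `c1c[cH:1][n:5][n:2][cH:3]1` is pyridazine, a six-membered ring of four carbons and two adjacent nitrogens, N2 and N5. C1 is bonded to N5 and C3 to N2; each of these two carbons carries one hydrogen, and two unlabelled ring carbons link them on the other side of the ring. The partner `[CH:8]#[C:6]Cl` is chloroacetylene, in which C6 bears the chlorine, C8 bears one hydrogen, and a triple bond joins the two carbons. The new ring, in the chlorobenzene `Cl[c:6]1[cH:1]cc[cH:3][cH:8]1`, is a six-membered ring of carbon alone, with C6-C8 as one of its ring bonds; C6 bears the chlorine, and C1, C3 and C8 bear one hydrogen each. N2 and N5 leave as dinitrogen, `N#N`, with a triple bond between them. Harmonic frequencies, geometries and energies all come from B3LYP-D3(BJ)/def2-SVP; ideal gases, 1 atm each, 298.15 K; both barriers are heights above the separated molecules; throughout this class two molecules meet at the saddle point. To the electronic barrier are added the changes in zero-point energy and thermal enthalpy and the entropy term, which is minus the temperature times the change in entropy. The correction of +11.5 kcal/mol carries this step's electronic barrier, 27.2 kcal/mol, to the barrier in free energy, 38.7 kcal/mol. The entropy term alone comes to +11.7 kcal/mol: at the saddle point two molecules move as one unit, and free motion has turned into vibration. Among 296 steps of this class the correction runs from +12.9 kcal/mol to +15.4 kcal/mol in four cases of five, with +14.1 kcal/mol as its median; the step told here lies under that range. The class's lesson for a further step: electronic barrier plus 14.1 kcal/mol for the barrier in free energy; a margin of 1.3 kcal/mol covered at least four in five counted steps. On this step the rule predicts 41.3 kcal/mol, the calculation finds 38.7 kcal/mol, 2.6 kcal/mol away, outside the margin.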